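Student: How does the five-membered ring of this molecule turn into a three-membered one, and where on the way does the energy peak?

Tutor: Let us start at the reactant end, with every bond still as drawn. The reactant is `C[c:2]1[nH][c:5](=O)[n:1](C)[cH:3]1`. It is a ring of five atoms. C5 is the carbonyl carbon, and it sits between two nitrogens: N1, which bears a methyl group, and the ring nitrogen that bears a hydrogen. N1 is also bonded to C3, a ring carbon with one hydrogen. C3 is bonded to C2, which carries the other methyl group and is joined to the nitrogen with the hydrogen. So C5 and C2 are both neighbours of that nitrogen, while there is no bond between them.

Now the product, `C[C@:2]1(/[CH:3]=[N:1]/C)N[C:5]1=O`. Here C2, C5 and the nitrogen with the hydrogen make a ring of three atoms, and C5 keeps its oxygen. C3 and N1 have become a side chain on C2.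

Reading one drawing against the other gives the list of changes. C5-C2 forms. N1-C5 breaks. N1-C3 rises to a double bond. C2-C3 drops to a single bond. The four labelled atoms N1, C5, C2 and C3 form a ring of four atoms at the transition state.

That leaves three questions. How high is the climb? Where along the path does the transition state lie? And do the making of C5-C2 and the breaking of N1-C5 go hand in hand, or one after the other?

Two conventions are needed to follow the path. For the energies, what follows is electronic energy at B3LYP-D3(BJ)/def2-SVP in the gas phase wherever nothing else is named, with each barrier counted from the minimum at the reactant end of the path. For the bonds, the bond orders are of Wiberg's kind, in the IAO basis and the charges are IAO charges.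

Look at the carbonyl carbon at the start of the stretch and ask what holds it on either side. The calculation gives this position: 3% into the stretch of the path in which the bonds change, the electronic energy at B3LYP-D3(BJ)/def2-SVP in the gas phase stands at 53.5 kcal/mol above the minimum at the reactant end of the path; C5-C2 is 2.20 Å long (bond order 0.01), N1-C5 is 1.49 Å long (0.97).

Next, go to the top of the profile and keep your eye on the same two distances around C5. In the calculation, 60% into that stretch the energy stands at 87.9 kcal/mol; C5-C2 is 2.04 Å long (bond order 0.24), N1-C5 is 2.27 Å long (0.22). That point is the saddle, as the transition state comes at 60% of the stretch of the path in which the bonds change.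

How high is it, then? The calculation gives an 87.9 kcal/mol barrier in electronic energy above the minimum at the reactant end of the path at B3LYP-D3(BJ)/def2-SVP in the gas phase. With the energy taken again on the same geometry, it gives an 88.9 kcal/mol barrier in electronic energy above the minimum at the reactant end of the path at ωB97M-V/def2-TZVP//B3LYP-D3(BJ)/def2-SVP in the gas phase.

The question of sequence remains, and the calculation finds that along the path C5-C2 lags behind N1-C5.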